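Three bonds are at stake in `C[C:8](C)([CH2:9]C1OCCO1)[N+:7](=[O:1])[O-:6]>>C[C:8](C)=[CH:9]C1OCCO1.[N:7](=[O:1])[OH:6]`: H9-O6 forms, H9-C9 breaks and C8-N7 breaks. The step drawn here, read from left to right, is a five-centre loss of nitrous acid from a nitroalkane. C8 carries two methyl groups and N7; C9 joins C8 to a ring. That ring is five-membered, with two oxygens. C9-C8 rises to a double bond.

Before any height is worth discussing, what has to be known? Where do H9 and N7 stand across C9-C8, how long are the three bonds at the saddle point, and how far has each come? Across C9-C8, the optimised structure has an angle H9-C9-C8-N7 of 5° at the transition state. Its reacting bonds show H9-O6 at 1.28 Å and H9-C9 at 1.35 Å and C8-N7 at 2.33 Å at the transition state. A distance needs a reference. The reactant end supplies H9-C9 measuring 1.10 Å at the reactant end of the path and C8-N7 measuring 1.55 Å.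

How far has each bond come? A scale has to be fixed. The bond orders are of Wiberg's kind, in the IAO basis and the charges are IAO charges, at B3LYP-D3(BJ)/def2-SVP. H9-O6 has covered 55% of the way to its product bond order at the transition state, and H9-C9 has covered 54% of the way to its product bond order. And C8-N7? C8-N7 has covered 79% of the way to its product bond order, and C8-N7 is further along than H9-C9 at the transition state. The saddle point has a single imaginary frequency of 1330i cm-1. Does C8-N7 stretch in that motion? Of the stretching of the three forming and breaking bonds in the imaginary mode, C8-N7 makes up 0%.

What of the bonds that stay in place? The calculation has a bond order of 1.38 for C9-C8 at the transition state, a bond order of 1.30 for N7-O6 and a bond order of 1.70 for N7-O1. Which way has charge gone as C8-N7 stretches? N7 holds 0.55 e on N7 at the reactant end of the path and 0.26 e on N7 at the transition state.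

Where does that leave the transition state as a whole? The three forming and breaking bonds have made 63% of their change in bond order on average, and the transition state is late. Along the path the bonds change in one stage.

Only now is the height worth asking about. The level is M06-2X/def2-TZVP//B3LYP-D3(BJ)/def2-SVP in the gas phase, the energies are given in electronic energy and a barrier is counted from the reactant at its lowest located minimum, unless something else is named. The calculation gives a barrier that comes to 48.3 kcal/mol above the reactant at its lowest located minimum, in electronic energy at M06-2X/def2-TZVP//B3LYP-D3(BJ)/def2-SVP in the gas phase. And where does the step end? The two sides stand apart by a 25.4 kcal/mol reaction energy between the separate, relaxed molecules of the two sides, in electronic energy at M06-2X/def2-TZVP//B3LYP-D3(BJ)/def2-SVP in the gas phase.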